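Student: Which bonds change in this step, and what barrier comes with it?

Tutor: Let us begin with the drawing: `COC(OC)/C(C)=[C:7]1\[CH2:2][C:6](=O)[O:8]1>>COC(OC)C(C)=[C:7]=[CH2:2].O=[C:6]=[O:8]`. As drawn, from left to right, this step is a loss of carbon dioxide from a 4-alkylidene beta-lactone to an allene. The reactant `COC(OC)/C(C)=[C:7]1\[CH2:2][C:6](=O)[O:8]1` holds a four-membered lactone ring. C2 is a methylene carbon, bonded to C7 and to C6. C6 is the carbonyl carbon, bearing its exocyclic oxygen and bonded to the ring oxygen O8. C7 is bonded to O8 and carries the exocyclic double bond. The far end of that double bond is a carbon bearing a methyl group and a dimethoxymethyl group, whose own carbon holds two methoxy groups and a hydrogen. Two bonds break: C2-C6 and O8-C7. The ring opens into two molecules. C6 departs with O8 and the carbonyl oxygen as carbon dioxide, `O=[C:6]=[O:8]`, and C6-O8 rises to a double bond. C2-C7 rises to a double bond as well, and this makes the allene `[CH2:2]=[C:7]=C(C)C(OC)OC`, with C7 at its centre and C2 as its methylene end.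

Nothing was optimised in a solvent model: the gas-phase geometries are kept, and the energy in such a model is computed on them as they are; each barrier stands above the reactant at its lowest located minimum; barriers are told in electronic energy, at B3LYP-D3(BJ)/def2-SVP. From the gas phase to a conductor-like polarizable continuum model of toluene this step's barrier goes from 46.8 kcal/mol to 44.5 kcal/mol, a shift of -2.3 kcal/mol with the change of medium. Among the steps counted for the class, 60 in all, the barrier shifts by a median of -1.1 kcal/mol, in eight of ten steps by -1.9 kcal/mol to -0.2 kcal/mol; this step is one of the counted; it lies below that span. As for a further step of this class, its barrier in the gas phase less 1.1 kcal/mol stands for the one in the conductor-like model of toluene, the margin being 0.9 kcal/mol, the farthest that the span runs from its median; what the margin covers is the shift's spread among the counted steps, not a model's error; with 0.9 kcal/mol of margin on 1.1 kcal/mol, eight cases of ten share the sign of the shift, while its size runs from -1.9 kcal/mol to -0.2 kcal/mol. For the step at hand, 46.8 kcal/mol less 1.1 kcal/mol gives 45.7 kcal/mol, beside 44.5 kcal/mol computed in the conductor-like model of toluene; the gap, 1.2 kcal/mol, lies outside the margin; without the 1.1 kcal/mol of the rule the gap is 2.3 kcal/mol.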